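`C[C:9](C)=[CH:3][CH2:7][O:5][S@@:1](=O)c1ccc([N+](=O)[O-])cc1`

The carbon C9 carries two methyl groups and is joined by a double bond to C3. C3 bears one hydrogen and is bonded to the methylene carbon C7. C7 holds O5, O5 is bonded to S1, and S1 carries a second oxygen, drawn with a double bond, and a para-nitrophenyl ring. The reaction as drawn is `C[C:9](C)=[CH:3][CH2:7][O:5][S@@:1](=O)c1ccc([N+](=O)[O-])cc1>>C[C:9](C)([CH:3]=[CH2:7])[S@:1](=O)(c1ccc([N+](=O)[O-])cc1)=[O:5]`. As drawn, from left to right, this step is a [2,3] rearrangement of an allyl sulfinate to an allyl sulfone.

Reading the two sides against each other, C9-S1 forms and C7-O5 breaks. The chain of C9, C3 and C7 stays in one piece, yet its double bond changes place: C9-C3 drops to a single bond and C3-C7 rises to a double bond. O5-S1 rises to a double bond, so the sulfur on the right-hand side carries two doubly bonded oxygens, the aryl ring and C9. C9 there holds two methyl groups, S1 and the vinyl group made of C3 and C7. C9, C3, C7, O5 and S1 are the reacting atoms, and at the transition state they form a ring of five atoms.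

The drawings leave energy and timing open. For the numbers, the level is B3LYP-D3(BJ)/def2-SVP in the gas phase and the energies are given in electronic energy, unless something else is named; a barrier is counted from the minimum at the reactant end of the path. In addition, by bond order is meant the Wiberg bond order in the IAO basis, by charge the IAO charge.

The atoms to watch are the pair C9 and S1 and the pair C7 and O5. At 2% of the stretch of the path in which the bonds change the electronic energy at B3LYP-D3(BJ)/def2-SVP in the gas phase is 17.4 kcal/mol above the minimum at the reactant end of the path, with C9-S1 at 2.69 Å (bond order 0.03), C7-O5 at 1.54 Å (0.85). The path runs in one stage. How high is the barrier on this path? The calculation finds a barrier in electronic energy above the minimum at the reactant end of the path at B3LYP-D3(BJ)/def2-SVP in the gas phase that comes to 29.6 kcal/mol. Beside it stands a barrier in electronic energy above the minimum at the reactant end of the path at ωB97M-V/def2-TZVP//B3LYP-D3(BJ)/def2-SVP in the gas phase that comes to 30.9 kcal/mol.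

Where does the transition state lie? The transition state comes at 30% of the stretch of the path in which the bonds change. The two forming and breaking bonds have made 44% of their change in bond order at the transition state, on average: by that measure (under 40% early, over 60% late) it is central; where it lies on the way, in per cent of the stretch, is another measure. Do C7-O5 and C9-S1 change together or one after the other? Along the path C7-O5 changes before C9-S1. C7-O5 reaches half of its change at 24% of the stretch of the path in which the bonds change, and C9-S1 reaches half of its change at 55% of that stretch. Which of the two has come further at the transition state? C7-O5 is further along than C9-S1 at the transition state.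

Now back to S1 and C9, and to C7 and O5. At 100% of the stretch of the path in which the bonds change the electronic energy at B3LYP-D3(BJ)/def2-SVP in the gas phase is 12.5 kcal/mol above the minimum at the reactant end of the path, with C9-S1 at 1.99 Å (bond order 0.63), C7-O5 at 2.82 Å (0.02). At 100% of that stretch the path is not yet at its end: the energy there lies 10.0 kcal/mol above the minimum at the product end of the path. The step has a 2.5 kcal/mol reaction energy in electronic energy between the minima at the two ends of the path at B3LYP-D3(BJ)/def2-SVP in the gas phase. A basis as small as def2-SVP describes oxidised sulfur poorly. With the geometries unchanged, a better level, ωB97M-V/def2-TZVP, gives this step a reaction energy of -10.3 kcal/mol. In electronic energy the step is therefore downhill, not uphill.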